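Two bonds have to break in `O=[C:8]1[CH2:7][C:3](c2cc(F)cc(F)c2)=[C:6](C(F)(F)F)[CH2:4][O:9]1>>O=[C:8]=[O:9].Fc1cc(F)cc([C:3](=[CH2:7])[C:6](C(F)(F)F)=[CH2:4])c1`: C7-C8 and C4-O9. Nothing new joins atoms that were apart; the remaining changes are all between neighbours. Reading the ring as drawn, it has six atoms: C8, C7, C3, C6, C4 and O9. C7 is a methylene between the carbonyl carbon C8 and C3, and C4 is a methylene between C6 and O9. C3 carries the difluorophenyl group and C6 carries the trifluoromethyl group. Once the ring has opened, C3-C6 drops to a single bond, while C7-C3 and C6-C4 each rise to a double bond. O9-C8 also rises to a double bond, and C8 leaves with both oxygens as carbon dioxide.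

As drawn, from left to right, this step is a retro-hetero-Diels-Alder loss of carbon dioxide from a 3,6-dihydro-2-pyranone to a diene.

The saddle point and the minima on both sides were optimised at B3LYP-D3(BJ)/def2-SVP in the gas phase. Every other level in these notes is a single point on those structures. Questions to keep open: how high is the saddle point at the level that produced the structures, what does each single point give, and how far apart are those numbers? What reaction energy comes with each level?

For the conventions, unless something else is named, an energy here is an electronic energy at B3LYP-D3(BJ)/def2-SVP in the gas phase, and a barrier is counted from the reactant at its lowest located minimum. Beginning with the level behind the structures, the step faces a barrier in electronic energy above the reactant at its lowest located minimum at B3LYP-D3(BJ)/def2-SVP in the gas phase that comes to 38.5 kcal/mol. The next single point gives a barrier in electronic energy above the reactant at its lowest located minimum at M06-2X/6-311+G(d,p)//B3LYP-D3(BJ)/def2-SVP in the gas phase that comes to 45.0 kcal/mol. The remaining one gives a barrier in electronic energy above the reactant at its lowest located minimum at ωB97X-D/6-311+G(d,p)//B3LYP-D3(BJ)/def2-SVP in the gas phase that comes to 42.8 kcal/mol.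

Now the far end of the step, with carbon dioxide and the diene apart from each other. The calculation arrives at a reaction energy of 2.5 kcal/mol in electronic energy between the separate, relaxed molecules of the two sides at B3LYP-D3(BJ)/def2-SVP in the gas phase. The first single point gives a reaction energy of 0.2 kcal/mol in electronic energy between the separate, relaxed molecules of the two sides at M06-2X/6-311+G(d,p)//B3LYP-D3(BJ)/def2-SVP in the gas phase. The second gives a reaction energy of -0.5 kcal/mol in electronic energy between the separate, relaxed molecules of the two sides at ωB97X-D/6-311+G(d,p)//B3LYP-D3(BJ)/def2-SVP in the gas phase.

Back to the barrier, for the shifts, taking the levels in the same order. Set against B3LYP-D3(BJ)/def2-SVP, M06-2X/6-311+G(d,p)//B3LYP-D3(BJ)/def2-SVP raises the barrier, counted from the reactant at its lowest located minimum, by 6.4 kcal/mol, both in electronic energy in the gas phase. Set against B3LYP-D3(BJ)/def2-SVP, ωB97X-D/6-311+G(d,p)//B3LYP-D3(BJ)/def2-SVP raises the barrier, counted from the reactant at its lowest located minimum, by 4.3 kcal/mol, both in electronic energy in the gas phase.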